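`c1coc([C:2]2=[CH:8][CH:6]=[CH:5][C@H:9]2[SiH3:4])c1`

The carbon ring of this reaction has five members and bears two groups: a silyl group on C9, which also holds a hydrogen, and a furan ring on the neighbouring C2, as the reaction shows: `c1coc([C:2]2=[CH:8][CH:6]=[CH:5][C@H:9]2[SiH3:4])c1>>c1coc([C:2]2=[CH:9][C@H:5]([SiH3:4])[CH:6]=[CH:8]2)c1`.

Which atoms stand next to the carbon that holds silicon? C9 is bonded to C2 and to C5. C2 carries the furan ring and has a double bond to C8, while C5 carries a hydrogen and has a double bond to C6. The ring is a cyclopentadiene, with C9 as its saturated carbon and C6-C8 as the single bond between the two double bonds.

Where does the silyl group end up? On the right of the arrow, Si4 stands on C5. Si4-C5 forms and Si4-C9 breaks. The group passes from one ring carbon to the neighbour that does not carry the furan ring.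

What becomes of the double bonds? C9-C2 rises to a double bond and C6-C8 rises to a double bond. C5-C6 drops to a single bond and C8-C2 drops to a single bond. The ring of the product is again a cyclopentadiene, now with C5 as its saturated carbon, holding the silyl group and a hydrogen. C2 still carries the furan ring, and C9 now holds just its hydrogen and stands between C2 and C5. Each side of the arrow has one stereocentre: C9 on the left, C5 on the right. The furan ring and the three hydrogens on silicon are the same on both sides.

How high is the barrier of this shift?

Each number in a solvent rests on single points at the gas-phase geometries, in electronic energy at B3LYP-D3(BJ)/def2-SVP, and is set against the gas phase; the barrier is counted from the minimum at the reactant end of the path; up to 0.5 kcal/mol counts as about the same. The calculation finds a barrier of 15.1 kcal/mol in the gas phase for the passage of Si4 from C9 to C5. For acetonitrile, the conductor-like model lowers the barrier by 0.5 kcal/mol; SMD lowers it by 0.5 kcal/mol: both count as about the same as in the gas phase. For toluene, the conductor-like model lowers the barrier by 0.3 kcal/mol; SMD lowers it by 0.2 kcal/mol: both count as about the same as in the gas phase. In the conductor-like model the barrier comes out about the same in acetonitrile and in toluene: 0.2 kcal/mol apart.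

By charge is meant the IAO charge. The labelled atoms are, as drawn, the silicon Si4 of the silyl group and the ring carbons C2, C5, C6, C8 and C9, and the bonds that change at them are Si4-C5, Si4-C9, C9-C2, C6-C8, C5-C6 and C8-C2. Signs aside, the labelled atoms bear about as much charge at the transition state as at the reactant end of the path. Take 100 steps computed alike whose labelled atoms bear about as much charge, signs aside, at the transition state: acetonitrile in the conductor-like model lowers the barrier in 51 of them, leaves it about the same in 33 and raises it in 16; this step is among the 33 with about the same barrier; in SMD acetonitrile leaves this step's barrier about the same.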